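Five atoms make up the ring in which the bonds change, and the reaction as drawn carries their labels: `COC(=O)C[N+:6](=[CH2:4])[O-:1].NC(=O)[CH:2]=[CH2:5]>>COC(=O)C[N:6]1[CH2:4][C@@H:2](C(N)=O)[CH2:5][O:1]1`. As drawn, from left to right, this step is a 1,3-dipolar cycloaddition of a nitrone to an alkene.

In the nitrone, O1, N6 and C4 lie in a row: N6 bears the formal positive charge, O1 the formal negative charge, and C4 is a methylene end joined to N6 by a double bond. N6 also carries a methylene linked to the methyl ester. In the alkene, C2 bears the carbamoyl group and C5 is the other methylene end, joined to C2 by a double bond.

The drawing of the product tells which bonds must change. C4 joins C2 and O1 joins C5, so two new bonds form and a ring closes through N6. C4-N6 drops to a single bond, and C2-C5 drops to a single bond. In the product N6 and O1 carry no formal charge and stand side by side in a ring of five atoms, with C2 as a stereocentre. The ester group and the carbamoyl group stay as drawn on both sides.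

From here the calculation takes over from the drawing. The transition state is exo, with the carbamoyl group as the reference group. The bond orders are of Wiberg's kind, in the IAO basis and the charges are IAO charges. Unless something else is named, an energy here is an electronic energy at B3LYP-D3(BJ)/def2-SVP in the gas phase and a barrier is counted from the complex of the two partners.

Where does the transition state lie in the stretch in which the bonds change? The transition state is reached at 52% of the stretch of the path in which the bonds change. The atoms to watch at this place are C4 with C2 and O1 with C5: the point at 52% of the stretch of the path in which the bonds change has an electronic energy at B3LYP-D3(BJ)/def2-SVP in the gas phase of 14.9 kcal/mol above the complex of the two partners, with 2.22 Å for C4-C2 (bond order 0.37), 2.04 Å for O1-C5 (0.39).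

Which of the two new bonds has come further at that point? O1-C5 and C4-C2 are about equally far along at the transition state.

How far have the two forming bonds come by then? At the transition state the two forming bonds stand, on average, at 39% of their change in bond order; under 40% counts as early and over 60% as late, so it is early; the per cent of the stretch measures something else, the place on the way.

How high is the barrier? The climb comes out as a 14.9 kcal/mol barrier above the complex of the two partners, in electronic energy at B3LYP-D3(BJ)/def2-SVP in the gas phase. Beside it stands a 16.8 kcal/mol barrier above the complex of the two partners, in electronic energy at ωB97M-V/def2-TZVP//B3LYP-D3(BJ)/def2-SVP in the gas phase.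

Do O1-C5 and C4-C2 change together, or one after the other? Along the path O1-C5 and C4-C2 change together. O1-C5 reaches half of its change at 58% of the stretch of the path in which the bonds change, and C4-C2 reaches half of its change at 60% of that stretch. Along the path the bonds change in one stage.

Turning to C4-C2 and O1-C5 once again, the point at 98% of the stretch of the path in which the bonds change has an electronic energy at B3LYP-D3(BJ)/def2-SVP in the gas phase of 16.4 kcal/mol below the complex of the two partners, with 1.64 Å for C4-C2 (bond order 0.92), 1.52 Å for O1-C5 (0.90). The point at 98% of that stretch is not the path's end: its energy stands 8.2 kcal/mol above the minimum at the product end of the path. The calculation gives a -24.6 kcal/mol reaction energy between the minima at the two ends of the path, in electronic energy at B3LYP-D3(BJ)/def2-SVP in the gas phase.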